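`C[C@H:3]1[CH:2]=[C:6](c2ccccc2)[CH2:9][N:4]=[N:8]1`

Two bonds have to break, C3-N8 and C9-N4, and no pair of atoms that is unbonded in the reactant becomes bonded in the products. The reaction as drawn is `C[C@H:3]1[CH:2]=[C:6](c2ccccc2)[CH2:9][N:4]=[N:8]1>>C/[CH:3]=[CH:2]/[C:6](c1ccccc1)=[CH2:9].[N:4]#[N:8]`. The reactant, `C[C@H]1C=C(c2ccccc2)CN=N1`, is a six-membered ring that holds two neighbouring nitrogen atoms joined by a double bond, with one carbon-carbon double bond on the opposite side of the ring. The labelled structure, `C[C@H:3]1[CH:2]=[C:6](c2ccccc2)[CH2:9][N:4]=[N:8]1`, fixes the sequence: N8 is bonded to C3, C3 to C2, C2 to C6, C6 to C9, C9 to N4, and N4 closes the ring at N8. C3 and C9 are the two saturated ring carbons, and each stands between a nitrogen atom and a carbon of the ring double bond. C3 carries a methyl group and one hydrogen, and it is the stereogenic centre of the reactant. C9 is a methylene carbon with two hydrogens. Of the two double-bond carbons, C2 carries one hydrogen and C6 carries the phenyl group, which places the phenyl group on the carbon next to C9.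

In the same step, the ring opens into two molecules. N4-N8 rises to a triple bond, and these two atoms leave as dinitrogen, `N#N`. C3-C2 rises to a double bond, C6-C9 rises to a double bond, and C2-C6 drops to a single bond. The hydrocarbon product is `C=C(/C=C/C)c1ccccc1`, labelled `C/[CH:3]=[CH:2]/[C:6](c1ccccc1)=[CH2:9]`, an open chain in which the two double bonds are joined through C2 and C6. The methyl group stays on C3, which is now a double-bond carbon with one hydrogen and no longer a stereogenic centre. The phenyl group stays on C6, and C9 becomes the methylene end of the chain.

As drawn, this reaction is a retro-Diels-Alder loss of dinitrogen from a 3,6-dihydropyridazine to a diene; a card of that class is counted over 36 such reactions that we have computed ourselves, each with a path that joins its two ends; all of them are computed here along the path that forms the new stereogenic double bond in the (E) form, start from a 3,6-dihydropyridazine with groups beside nitrogen and on the double bond, and vary in the group on a double-bond carbon of 3,6-dihydropyridazine, with a fixed methyl group on the saturated ring carbon on the far side of the double bond. A barrier counts from the minimum at the reactant end of the path; all energies are electronic, at ωB97M-V/def2-TZVP//B3LYP-D3(BJ)/def2-SVP in the gas phase. On the card the middle eight tenths of the barriers run from 11.6 kcal/mol to 12.9 kcal/mol, around a median of 12.3 kcal/mol. With each member left out in turn, the median of the others misses its barrier by 0.5 kcal/mol on the mean and comes within two kcal/mol for 97% of them. For this reaction the estimate, the median of the other members, is 12.3 kcal/mol. Computed for this reaction itself, the barrier is 12.5 kcal/mol. That lies inside the span of the card's middle eight tenths. The estimate missed by 0.2 kcal/mol, too low; that is smaller than the card's mean error of 0.5 kcal/mol. At the saddle point, for C3-N8 eight of ten of the card's reactions have 1.84 Å to 1.90 Å, the card estimates 1.87 Å, and the calculation gives 1.89 Å; for C9-N4 eight of ten of the card's reactions have 1.74 Å to 1.81 Å, the card estimates 1.78 Å, and the calculation gives 1.77 Å. By how far its bonds have changed, this is an early transition state.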